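Exam question: which bonds change when the two partners of `O=c1o[cH:1][cH:5][cH:8][c:2]1C(F)(F)F.C[C:3]#[C:4]Br>>C[C:3]1=[C:4](Br)[C@@H:1]2OC(=O)[C@@:2]1(C(F)(F)F)[CH:8]=[CH:5]2` react, how high is the barrier, and where on the path does the transition state lie?

In `O=c1o[cH:1][cH:5][cH:8][c:2]1C(F)(F)F`, C1 carries a hydrogen and is bonded to the ring oxygen, while C2 carries the trifluoromethyl group and is bonded to the carbonyl carbon. Between C1 and C2 lie C5 and C8, each with a hydrogen. The ring of this molecule has six atoms. In `C[C:3]#[C:4]Br`, C3 carries the methyl group and C4 carries bromine, and a triple bond joins the two. Two bonds form, C2-C3 and C1-C4. As drawn, C5-C1 and C2-C8 drop to a single bond, C8-C5 rises to a double bond, and C3-C4 becomes a double bond.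

As drawn, from left to right, this step is a Diels-Alder reaction of a 2-pyrone with an alkyne.

The forecaster expected one stage because it judged neither partner to have a donor strong enough to stabilize an open intermediate. It expected C1-C4 to change before C2-C3 because it mistook C1, which is the electrophilic end of this diene, for the more nucleophilic end, and judged C4 the better acceptor. By the same mistake, the forecaster reasoned that C2, rather than C1, would be the electron-poor end of the diene. The forecaster judged the pyrone a reluctant diene and the alkyne a weakly activated partner, and it inferred its figure for the barrier from these two. It pictured the transition state as central.

Now to the calculation. Energies are given in electronic energy at B3LYP-D3(BJ)/def2-SVP in the gas phase, unless something else is named, and a barrier is counted from the complex of the two partners. By bond order is meant the Wiberg bond order in the IAO basis.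

Where does the transition state lie? The transition state comes at 33% of the stretch of the path in which the bonds change. The bonds to look at there are C1-C4 and C2-C3: 33% into the stretch of the path in which the bonds change, the electronic energy at B3LYP-D3(BJ)/def2-SVP in the gas phase stands at 27.1 kcal/mol above the complex of the two partners; C2-C3 is 2.55 Å long (bond order 0.22), C1-C4 is 2.07 Å long (0.40). At the transition state, C1-C4 is further along than C2-C3.

How high is the barrier? It comes out as a barrier of 30.5 kcal/mol in electronic energy above the complex of the two partners at ωB97M-V/def2-TZVP//B3LYP-D3(BJ)/def2-SVP in the gas phase. The path itself has a barrier of 27.1 kcal/mol in electronic energy above the complex of the two partners at B3LYP-D3(BJ)/def2-SVP in the gas phase. The blind forecast of 27.0 kcal/mol for the barrier in electronic energy above the complex of the two partners at B3LYP-D3(BJ)/def2-SVP in the gas phase was 0.1 kcal/mol too low, which counts as a hit.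

As for its position, the blind forecast that the transition state would be central does not hold: the two forming bonds have made 32% of their change in bond order at the transition state, on average: by that measure (under 40% early, over 60% late) it is early; where it lies on the way, in per cent of the stretch, is another measure.

Do the two forming bonds change together or one after the other? The blind forecast that C1-C4 would change before C2-C3 along the path has the numbers leaning its way: they put C1-C4 ahead, though not by enough on every measure for a firm call.

How many stages does the path have? The forecast that the path would run in one stage holds: the path runs in one stage.

Then come C2-C3 and C1-C4 once more: 98% into the stretch of the path in which the bonds change, the electronic energy at B3LYP-D3(BJ)/def2-SVP in the gas phase stands at 12.0 kcal/mol below the complex of the two partners; C2-C3 is 1.75 Å long (bond order 0.85), C1-C4 is 1.53 Å long (0.97). At 98% of that stretch the path is not yet at its end: the energy there lies 20.5 kcal/mol above the minimum at the product end of the path. The calculation gives a reaction energy of -32.5 kcal/mol in electronic energy between the minima at the two ends of the path at B3LYP-D3(BJ)/def2-SVP in the gas phase.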